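Which bonds are new across `C1CC1[C:9]#[N+:5][O-:2].C[C:8]#[CH:1]>>C[c:8]1[o:2][n:5][c:9](C2CC2)[cH:1]1`? In `[O-:2][N+:5]#[C:9]C1CC1` a cyclopropyl group sits on C9, and in `[CH:1]#[C:8]C` a methyl group sits on C8, while C1 carries a single hydrogen. The step drawn here, read from left to right, is a 1,3-dipolar cycloaddition of a nitrile oxide to an alkyne. On the left, C9 is triply bonded to N5, which bears a formal positive charge, and N5 is singly bonded to O2, which bears a formal negative charge. C1 and C8 are the two alkyne carbons of propyne. On the right stands `C[c:8]1[cH:1][c:9](C2CC2)[n:5][o:2]1`, an isoxazole whose five-membered ring runs through O2, N5, C9, C1 and C8. C9-C1 is a new bond, joining the cyclopropyl-bearing carbon to the hydrogen-bearing alkyne carbon. O2-C8 is a new bond, joining the oxygen to the methyl-bearing carbon. C9-N5 and C1-C8 are ring bonds on the right, and the product carries neither formal charge. The comparison is of electronic energies in the gas phase; both levels are run on one set of geometries, from B3LYP-D3(BJ)/def2-SVP; a reaction energy is the difference between the separate, relaxed molecules of the two sides. The reaction energy of this step is -82.4 kcal/mol at B3LYP-D3(BJ)/def2-SVP, -76.3 kcal/mol at B3LYP-D3(BJ)/def2-TZVP; the shift is +6.1 kcal/mol. Among the 231 steps counted for this class, the same change of level shifts the reaction energy by +6.5 kcal/mol in the median, by +5.4 kcal/mol to +7.7 kcal/mol in eight of ten; this step, one of those counted, lies inside that span. For a further step of this class, add 6.5 kcal/mol to its reaction energy at B3LYP-D3(BJ)/def2-SVP to estimate the one at B3LYP-D3(BJ)/def2-TZVP, usually to within 1.2 kcal/mol, that span's farthest reach from its median; what the margin covers is the shift's spread among the counted steps, not the error of either level. Worked on this step, -82.4 kcal/mol plus 6.5 kcal/mol makes -75.9 kcal/mol; the calculation at B3LYP-D3(BJ)/def2-TZVP has -76.3 kcal/mol; the difference, 0.4 kcal/mol, is inside the margin.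

How often such an estimate holds was counted on some computed cases of the class; for further cases it may hold less often.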